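Between the labelled atoms of `COc1ccccc1[N+:2]([CH-:5][CH:6]=[CH2:1])=[CH2:9]>>COc1ccccc1[N:2]1[CH:5]=[CH:6][CH2:1][CH2:9]1`, one bond has to be made, C9-C1, and none has to be broken outright, while C5-C6, N2-C9 and C6-C1 each change their order. The step drawn here, read from left to right, is a 1,5-electrocyclisation of a C-vinyl azomethine ylide. The reactant is drawn as an open chain of five heavy atoms, running C9, N2, C5, C6, C1. Its two ends are methylene groups: C9 is double-bonded to N2, and C1 is double-bonded to C6. C5 and C6 each bear one hydrogen and are joined by a single bond. N2 carries the formal positive charge and C5 the formal negative charge, so the reactant is neutral overall. The third substituent on N2 is an aryl ring, whose neighbouring ring carbon bears a methoxy group, ortho to the nitrogen. That aryl ring is the one group on the chain other than hydrogen: C9, C5, C6 and C1 carry hydrogen atoms alone. The step joins the two methylene ends, C9 and C1, through a new single bond. C5-C6 rises to a double bond. N2-C9 drops to a single bond, and C6-C1 drops to a single bond. The product is a five-membered ring of N2, C5, C6, C1 and C9, with its one carbon-carbon double bond between C5 and C6 and no formal charge on any atom. N2 now bears three single bonds, to C5, C9 and the aryl ring, and C1 and C9 are ring methylene groups. On geometries from B3LYP-D3(BJ)/def2-SVP throughout: electronic energies in the gas phase, with barriers from the reactant at its lowest located minimum. This step's barrier reads 10.1 kcal/mol at B3LYP/def2-SVP and 9.5 kcal/mol at B3LYP-D3(BJ)/def2-SVP, a move by -0.6 kcal/mol. The class's own record, 93 steps computed alike: a median move of -0.5 kcal/mol, eight of ten from -1.0 kcal/mol to +0.1 kcal/mol: this step lies inside that span. The class's median move, -0.5 kcal/mol, is small: what counts on a next step of this class computed alike is the allowance: the barrier at B3LYP/def2-SVP with the median added came within 0.6 kcal/mol of the barrier at B3LYP-D3(BJ)/def2-SVP in eight of ten or more of these steps. On this step itself 10.1 kcal/mol with the median added gives 9.6 kcal/mol, 0.1 kcal/mol from the 9.5 kcal/mol at B3LYP-D3(BJ)/def2-SVP: within that allowance; without the median added the miss is 0.6 kcal/mol; this step is itself among the 93 steps counted.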